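Start with the drawing, and read it with me. Here is the step: `O=[N+]([O-])[C:9]1=[CH:6]CCC1.C1CC1[C:2](=[O:5])[O:3][OH:1]>>O=[N+]([O-])[C@@:9]12CCC[C@@H:6]1[O:1]2.C1CC1[C:2]([OH:5])=[O:3]`. What sits on the reacting atoms? C9 carries the nitro group, C6 carries one hydrogen, and a double bond joins the two. The ring of that molecule has five atoms, and the three ring atoms away from the double bond are methylene groups. Now look at the second reactant. O1 holds H1 and is joined to O3, O3 is joined to C2, and C2 bears the carbonyl oxygen O5 and the cyclopropane ring.

The step drawn here, read from left to right, is an epoxidation of an alkene by a peracid (the Prilezhaev reaction).

Now read the right-hand side. You find O1 bonded to both C6 and C9, and you find the former H1 on O5. So three bonds form, C9-O1, C6-O1 and H1-O5, and two break, O1-H1 and O1-O3. C9-C6 drops to a single bond. C2-O5 drops to a single bond, and O3-C2 rises to a double bond. Keep your eye on O1: it loses both of its bonds from the left-hand side and takes two new ones on the right. The cyclopropane ring stays on C2 throughout, and the nitro group stays on C9. What the drawing leaves open is how the energy and the bonds run between the two sides.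

You need two conventions for that. The charges are IAO charges and the bond orders are of Wiberg's kind, in the IAO basis. The level here is B3LYP-D3(BJ)/def2-SVP in the gas phase and the kind of energy electronic energy, save where another is named; a barrier is measured from the complex of the two partners.

Take O1 and its neighbours C6, C9, H1 and O3. At 2% of the stretch of the path in which the bonds change the electronic energy at B3LYP-D3(BJ)/def2-SVP in the gas phase is 11.7 kcal/mol above the complex of the two partners, with C9-O1 at 2.56 Å (bond order 0.03), C6-O1 at 2.36 Å (0.05), H1-O5 at 1.71 Å (0.10), O1-H1 at 0.99 Å (0.75), O1-O3 at 1.44 Å (0.94).

Where does the transition state lie? The transition state comes at 43% of the stretch of the path in which the bonds change.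

How high is it? The calculation gives a 24.8 kcal/mol barrier at B3LYP-D3(BJ)/def2-SVP in the gas phase, in electronic energy, above the complex of the two partners. Beside it stands a 33.1 kcal/mol barrier at ωB97M-V/def2-TZVP//B3LYP-D3(BJ)/def2-SVP in the gas phase, in electronic energy, above the complex of the two partners.

And how far have the bond changes come at that saddle point? Judged by how far the bond changes have come at the transition state, 30% on average (under 40% early, over 60% late), the transition state is early; the per cent of the stretch says where it lies on the way, which is another measure.

The path has a single stage. Do the bonds change together or one after the other? Along the path C9-O1 lags behind O1-O3. On the two bonds at O1, O1-O3 is half changed at 44% of the stretch of the path in which the bonds change, and C9-O1 is half changed at 68% of that stretch.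

And what about the hydrogen? Along the path O1-H1 lags behind O1-O3, and along the path H1-O5 and O1-H1 change together.

Now turn to H1, O5 and O3, and look once more at O1. At 99% of the stretch of the path in which the bonds change the electronic energy at B3LYP-D3(BJ)/def2-SVP in the gas phase is 22.1 kcal/mol below the complex of the two partners, with C9-O1 at 1.65 Å (bond order 0.79), C6-O1 at 1.43 Å (0.92), H1-O5 at 0.99 Å (0.71), O1-H1 at 1.62 Å (0.14), O1-O3 at 2.33 Å (0.03). At 99% of that stretch the path is not yet at its end: the energy there lies 27.6 kcal/mol above the minimum at the product end of the path. The step comes out with a reaction energy of -49.7 kcal/mol at B3LYP-D3(BJ)/def2-SVP in the gas phase, in electronic energy, between the minima at the two ends of the path.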